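Notes on one change, starting from the drawing: `CCS/[CH:5]=[CH:4]/[CH:3]=[CH2:9].FC(F)[CH:6]=[O:7]>>CCS[C@H:5]1[CH:4]=[CH:3][CH2:9][O:7][C@H:6]1C(F)F`. The diene is `[CH2:9]=[CH:3]/[CH:4]=[CH:5]/SCC`, with an ethylthio group on its end carbon C5, and the aldehyde `[O:7]=[CH:6]C(F)F` has a difluoromethyl group on its carbonyl carbon C6. The hydrogen member swaps this diene for plain butadiene, `[CH2:5]=[CH:4][CH:3]=[CH2:9]`, with hydrogen on C5 and the same aldehyde. The varied group therefore sits directly on an atom that gains a bond. C5-C6 is one new bond, and C9-O7 is the other, joining the opposite end of the diene to the carbonyl oxygen. C5-C4, C3-C9 and C6-O7 each drop to a single bond, and C4-C3 rises to a double bond. The product is `CCS[C@H]1C=CCO[C@H]1C(F)F`, a ring of six atoms holding one oxygen.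

The forecaster reasoned that the difluoromethyl group would make the carbonyl strongly electrophilic. It reasoned that the diene would feed electrons into the lowest empty orbital of the carbonyl. The sulfur lone pair on C5 should raise the highest filled orbital of the diene and lower the barrier. The forecaster argued, mistakenly, that pairing C5 with C6 and C9 with O7 would give the donor its full benefit; a donor on C5 makes C9 the nucleophilic end, so the matched pairing would join C9 to C6. The forecaster concluded that the ethylthio member would have the clearly lower barrier. It guessed a gap of the size that a good terminal donor should bring.

Here the level is ωB97M-V/def2-TZVP//B3LYP-D3(BJ)/def2-SVP in the gas phase, energies are told in electronic energy and a barrier is measured from the separated molecules, save where something else is named. On the direction of the effect, the blind forecast that the ethylthio member would have the lower barrier does not hold: the barrier in electronic energy above the separated molecules at ωB97M-V/def2-TZVP//B3LYP-D3(BJ)/def2-SVP in the gas phase for the ethylthio member, 23.0 kcal/mol, is higher than that for the hydrogen member, 19.5 kcal/mol. The blind forecast of 3.5 kcal/mol for the gap by which the ethylthio member would lie below the other, both barriers taken in electronic energy above the separated molecules at ωB97M-V/def2-TZVP//B3LYP-D3(BJ)/def2-SVP in the gas phase, came out 7.0 kcal/mol too large. Going from one member to the other, the barrier in electronic energy above the separated molecules at ωB97M-V/def2-TZVP//B3LYP-D3(BJ)/def2-SVP in the gas phase of the ethylthio member lies 3.5 kcal/mol above that of the hydrogen member.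

Now the transition states. By bond order is meant the Wiberg bond order in the IAO basis, at B3LYP-D3(BJ)/def2-SVP. The ethylthio group stands on C5. The bond to look at then is C5-C6. The two members are about the same in the mean share of their change in bond order that the two forming bonds have made and the share of its change in bond order that C5-C6 has made, all at the transition state. At the other end of the diene the new bond is C9-O7. The share of its change in bond order that C9-O7 has made at the transition state of the hydrogen member, 32%, is smaller than that at the transition state of the ethylthio member, 40%. How evenly do the two new bonds change? The synchronicity at the transition state of the ethylthio member, 0.94, is larger than that at the transition state of the hydrogen member, 0.82. And where does the step end? The reaction energy in electronic energy between the separate, relaxed molecules of the two sides at ωB97M-V/def2-TZVP//B3LYP-D3(BJ)/def2-SVP in the gas phase for the ethylthio member, -31.2 kcal/mol, is higher than that for the hydrogen member, -33.9 kcal/mol. For later use I note that the barrier in electronic energy above the separated molecules at B3LYP-D3(BJ)/def2-SVP in the gas phase for the ethylthio member, 15.2 kcal/mol, is higher than that for the hydrogen member, 13.8 kcal/mol.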